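`C[CH:8](O)[CH2:7][CH2:3][C:6](=O)CO`

The bonds to make and break run between C8, C7, C3 and C6, and the labels on the drawn reaction give them: `C[CH:8](O)[CH2:7][CH2:3][C:6](=O)CO>>C[CH:8](O)[C:6](=O)CO.[CH2:3]=[CH2:7]`. Steps of two public data sets, computed anew, with the same pattern of forming, breaking and order-changing bonds between the same elements make up its class.

The starting material is an open chain of six carbons with no ring anywhere. Reading along it, there is a methyl group, then C8, then the two methylene carbons C7 and C3, then C6, then a hydroxymethyl group. C8 carries a hydroxyl group and one hydrogen besides the methyl group. C6 is a ketone carbon, double-bonded to its oxygen, with the hydroxymethyl group on its other side. C7 and C3 carry nothing but hydrogens and their neighbours in the chain.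

No reagent enters: one molecule goes to two. The job is to cut the middle out of the chain. C8-C7 breaks and C3-C6 breaks, which frees the two methylene carbons as a unit. C8-C6 forms, joining the two carbons that those methylene carbons kept apart. C3-C7 rises to a double bond. The carbon-oxygen double bond of the ketone and both hydroxyl groups stand outside the list of changing bonds, and every hydrogen stays on the atom where it is drawn. At the saddle point the reacting atoms form a ring of four atoms: C8, C7, C3 and C6.

One product is ethene, `C=C`. The other is `C[CH:8](O)[C:6](=O)CO`, a chain of four carbons in which the ketone carbon C6 is bonded directly to C8, the carbon with the hydroxyl group and the methyl group.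

Gas phase, electronic energies, barriers from the minimum at the reactant end of the path; the geometries come from B3LYP-D3(BJ)/def2-SVP. At M06-2X/def2-TZVP this step's barrier is 96.5 kcal/mol, at ωB97M-V/def2-TZVP 98.7 kcal/mol: a move by +2.2 kcal/mol. Over 413 steps of the class, computed alike, that change has a median of +0.6 kcal/mol; its middle eight tenths run from -0.9 kcal/mol to +1.7 kcal/mol: this step lies over the upper end of that span. Add the class's median to a barrier at M06-2X/def2-TZVP: in eight of ten or more of these steps the sum lay within 1.5 kcal/mol of the barrier at ωB97M-V/def2-TZVP; on a next step of the class allow for as much. For this step the sum did not come within the allowance: 97.1 kcal/mol, 1.6 kcal/mol from its barrier at ωB97M-V/def2-TZVP; with nothing added the two barriers lie 2.2 kcal/mol apart; this step is itself among the 413 steps counted.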